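The ring in which the bonds change holds five atoms, and the ethyl member draws them out: `CC[C:6]#[N+:4][N-:1]C.Cl[C:9]#[CH:8]>>CC[c:6]1[n:4][n:1](C)[c:9](Cl)[cH:8]1`. At the transition state the reacting atoms C6, N4, N1, C9 and C8 form that ring. Three of these atoms come from one partner and two from the other.

What does each partner bring? In `CC[C:6]#[N+:4][N-:1]C`, C6 is joined to N4 by a triple bond. N4 bears a plus charge, and its neighbour N1 bears a minus charge and a methyl group. In `[CH:8]#[C:9]Cl`, a triple bond joins C8, with its hydrogen, to C9, with its chlorine. This second partner is the same in all four members, and the methyl group on N1 stays in all four as well.

Which bonds are new? Two bonds form: the new bond C6-C8 and the new bond N1-C9. As drawn, no bond breaks. The product `CC[c:6]1[cH:8][c:9](Cl)[n:1](C)[n:4]1` holds a closed ring of three carbon atoms and two nitrogen atoms. Its chlorine stands on C9, beside the nitrogen that bears the methyl group, and its hydrogen stays on C8.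

What differs between the members? The group on C6 alone. C6 is itself a reacting atom, so the varied group stands directly on one end of the new bond C6-C8. Two pairs can be read off the drawings. In `CC[C:6]#[N+:4][N-:1]C` and `C[N-:1][N+:4]#[C:6]C(C)(C)C`, C6 is bonded to a saturated carbon: a methylene carbon in the first, and a carbon bearing three methyl groups in the second. In `C[N-:1][N+:4]#[C:6]c1ccc(OC)cc1` and `C[N-:1][N+:4]#[C:6]c1ccc(F)cc1`, C6 is bonded to a carbon of a benzene ring. That ring carries a methoxy group or a fluorine atom at the position opposite C6.

How high is the barrier in each member? What follows is electronic energy at ωB97M-V/def2-TZVP on geometries from B3LYP-D3(BJ)/def2-SVP in the gas phase wherever nothing else is named, with each barrier counted from the complex of the two partners. Across the four groups on C6, in rising order of the barrier in electronic energy above the complex of the two partners at ωB97M-V/def2-TZVP//B3LYP-D3(BJ)/def2-SVP in the gas phase: the tert-butyl member, 9.1 kcal/mol, and the 4-methoxyphenyl member, 9.4 kcal/mol, and the ethyl member, 9.5 kcal/mol, and the 4-fluorophenyl member, 9.7 kcal/mol, about the same. The series spans a range of 0.6 kcal/mol between the lowest and the highest value of the barrier in electronic energy above the complex of the two partners at ωB97M-V/def2-TZVP//B3LYP-D3(BJ)/def2-SVP in the gas phase in the series. Alongside it stands a range of 0.5 kcal/mol between the lowest and the highest value of the barrier in electronic energy above the complex of the two partners at B3LYP-D3(BJ)/def2-SVP in the gas phase in the series.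

What does the closed ring come to in energy, measured against the start of the path? The pair with a saturated carbon on C6 has a reaction energy of -116.2 kcal/mol in electronic energy between the minima at the two ends of the path at ωB97M-V/def2-TZVP//B3LYP-D3(BJ)/def2-SVP in the gas phase for the ethyl member, and beside it a reaction energy of -116.1 kcal/mol in electronic energy between the minima at the two ends of the path at ωB97M-V/def2-TZVP//B3LYP-D3(BJ)/def2-SVP in the gas phase for the tert-butyl member. Across the pair with a benzene ring the calculation has a reaction energy of -116.1 kcal/mol in electronic energy between the minima at the two ends of the path at ωB97M-V/def2-TZVP//B3LYP-D3(BJ)/def2-SVP in the gas phase for the 4-methoxyphenyl member, and then a reaction energy of -117.2 kcal/mol in electronic energy between the minima at the two ends of the path at ωB97M-V/def2-TZVP//B3LYP-D3(BJ)/def2-SVP in the gas phase for the 4-fluorophenyl member.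

Where on the path does the saddle point stand? The bond orders are of Wiberg's kind, in the IAO basis and the charges are IAO charges, at B3LYP-D3(BJ)/def2-SVP. In the calculation, the transition state is early in all four members.

Does either new bond run in front of the other? C6-C8 stands at 14% of its change in bond order at the transition state of the ethyl member, and N1-C9 stands at 13% of its change in bond order. C6-C8 and N1-C9 are about equally far along at the transition state of the ethyl member. Turning to the ring with the methoxy group, C6-C8 stands at 14% of its change in bond order at the transition state of the 4-methoxyphenyl member, and N1-C9 stands at 14% of its change in bond order. C6-C8 and N1-C9 are about equally far along at the transition state of the 4-methoxyphenyl member. Of the remaining two members, C6-C8 and N1-C9 are about equally far along at the transition state of the tert-butyl member, and C6-C8 and N1-C9 are about equally far along at the transition state of the 4-fluorophenyl member.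

One quantity is left to ask about: how does the charge sit on the reacting atoms when the group on C6 changes? Start with the atom that bears the varied group. The pair with a saturated carbon shows 0.02 e on C6 at the transition state of the ethyl member and 0.01 e on C6 at the transition state of the tert-butyl member. The pair with a benzene ring shows 0.00 e on C6 at the transition state of the 4-methoxyphenyl member and 0.00 e on C6 at the transition state of the 4-fluorophenyl member.

Next comes the nitrogen at one end of the new bond N1-C9, with the members again in their two pairs. The saturated pair has -0.22 e on N1 at the transition state of the ethyl member and -0.22 e on N1 at the transition state of the tert-butyl member. The pair with a benzene ring has -0.21 e on N1 at the transition state of the 4-methoxyphenyl member and -0.20 e on N1 at the transition state of the 4-fluorophenyl member.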